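`CC(C)O[C:8](=[CH2:4])[CH2:7][S:9][C:3]#[N:2]`

Take the ring of six reacting atoms at the saddle point, N2, C3, S9, C7, C8 and C4, and find those atoms in the reaction as drawn: `CC(C)O[C:8](=[CH2:4])[CH2:7][S:9][C:3]#[N:2]>>CC(C)O[C:8]([CH2:4][N:2]=[C:3]=[S:9])=[CH2:7]`. Follow them along the left side with me. The chain runs C4, C8, C7, S9, C3, N2. C8 carries the isopropoxy group and a double bond to the methylene carbon C4, C7 is bonded to S9, and C3 joins S9 to N2 through the cyano group. The two ends of the chain, C4 and N2, share no bond on the left.

What has to change on the way to the right side? N2-C4 forms and S9-C7 breaks. The drawing shows further changes. C7-C8 rises to a double bond, C8-C4 drops to a single bond, and C3-S9 rises to a double bond. N2-C3, a triple bond on the left, is a double bond on the right. The step drawn here, read from left to right, is a [3,3]-sigmatropic rearrangement of an allylic cyanate or thiocyanate to an isocyanate or isothiocyanate.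

Now for the energies. The saddle point and the minima on both sides were optimised at B3LYP-D3(BJ)/def2-SVP, and each other level is a single point on those structures. Here the level is B3LYP-D3(BJ)/def2-SVP in the gas phase, energies are told in electronic energy and a barrier is measured from the reactant at its lowest located minimum, save where something else is named. So you have three questions. How high is the barrier at the geometry's own level? What does each other level give? And how far does each of those stand from the geometry's own value?

Start at home, where the calculation finds a barrier of 22.1 kcal/mol in electronic energy above the reactant at its lowest located minimum at B3LYP-D3(BJ)/def2-SVP in the gas phase. The first single point brings a barrier of 22.5 kcal/mol in electronic energy above the reactant at its lowest located minimum at B3LYP-D3(BJ)/def2-TZVP//B3LYP-D3(BJ)/def2-SVP in the gas phase. The next one brings a barrier of 28.8 kcal/mol in electronic energy above the reactant at its lowest located minimum at M06-2X/6-31G(d)//B3LYP-D3(BJ)/def2-SVP in the gas phase. The final one brings a barrier of 29.0 kcal/mol in electronic energy above the reactant at its lowest located minimum at M06-2X/6-311+G(d,p)//B3LYP-D3(BJ)/def2-SVP in the gas phase.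

And the two ends of the step? Take the levels in the same order. You begin with a -12.6 kcal/mol reaction energy in electronic energy between the reactant and the product, each at its lowest located minimum at B3LYP-D3(BJ)/def2-SVP in the gas phase. Next comes a -8.1 kcal/mol reaction energy in electronic energy between the reactant and the product, each at its lowest located minimum at B3LYP-D3(BJ)/def2-TZVP//B3LYP-D3(BJ)/def2-SVP in the gas phase. The third entry is a -7.8 kcal/mol reaction energy in electronic energy between the reactant and the product, each at its lowest located minimum at M06-2X/6-31G(d)//B3LYP-D3(BJ)/def2-SVP in the gas phase. The fourth is a -6.7 kcal/mol reaction energy in electronic energy between the reactant and the product, each at its lowest located minimum at M06-2X/6-311+G(d,p)//B3LYP-D3(BJ)/def2-SVP in the gas phase.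

Back to the barrier, then, and how far does each level stand from home? Begin with the level that keeps the name of the geometry's own method: set against B3LYP-D3(BJ)/def2-SVP, B3LYP-D3(BJ)/def2-TZVP//B3LYP-D3(BJ)/def2-SVP moves the barrier, counted from the reactant at its lowest located minimum, by 0.4 kcal/mol: the two values count as about the same; both barriers are in electronic energy in the gas phase. Now take the other method, with its first basis set: set against B3LYP-D3(BJ)/def2-SVP, M06-2X/6-31G(d)//B3LYP-D3(BJ)/def2-SVP raises the barrier, counted from the reactant at its lowest located minimum, by 6.7 kcal/mol; both barriers are in electronic energy in the gas phase. Its second basis set closes the series: set against B3LYP-D3(BJ)/def2-SVP, M06-2X/6-311+G(d,p)//B3LYP-D3(BJ)/def2-SVP raises the barrier, counted from the reactant at its lowest located minimum, by 6.9 kcal/mol; both barriers are in electronic energy in the gas phase.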